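Two bonds have to be made in `O=C(C(F)(F)F)/[CH:9]=[S+:4]/[O-:1].c1cncc(C[C:6]#[CH:3])c1>>O=C(C(F)(F)F)[C@H:9]1[S:4][O:1][C:6](Cc2cccnc2)=[CH:3]1`: C9-C3 and O1-C6. None of the drawn bonds breaks outright. C9-S4 drops to a single bond, and C3-C6, drawn triple on the left, is drawn double on the right. C9 carries one hydrogen and a carbonyl group bearing a trifluoromethyl group; S4 has a formal positive charge and O1 a formal negative one, and both are neutral in the product. C3 is the terminal alkyne carbon, and C6 bears a methylene group that leads to a pyridine ring. The new ring holds five atoms: C9, S4, O1, C6 and C3. As drawn, from left to right, this step is a 1,3-dipolar cycloaddition of a sulfine (a thiocarbonyl oxide) to an alkyne. This sulfine has two forms, and this step starts from the one with the larger group on carbon across from the oxygen; its barrier and reaction energy count from that form alone.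

The saddle point on this path is s-cis: the oxygen of the carbonyl group on C9 stands on the same side of its bond to C9 as the double bond C9-S4. How high does that saddle point lie? Is its height one number, or several, once the kind of energy and the level of theory are varied?

Unless the sentence names something else, read every energy as electronic energy at ωB97M-V/def2-TZVP on geometries from B3LYP-D3(BJ)/def2-SVP in the gas phase and every barrier as measured from the separated molecules. For this convention the calculation gives a 20.7 kcal/mol barrier above the separated molecules, in electronic energy at ωB97M-V/def2-TZVP//B3LYP-D3(BJ)/def2-SVP in the gas phase.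

Now the kinds of energy, one by one, for the same saddle point. Zero-point energy enters next, and the step shows a 21.8 kcal/mol barrier above the separated molecules, in electronic energy with zero-point energy at ωB97M-V/def2-TZVP//B3LYP-D3(BJ)/def2-SVP in the gas phase. Enthalpy comes with a 21.3 kcal/mol barrier above the separated molecules, in enthalpy at ωB97M-V/def2-TZVP//B3LYP-D3(BJ)/def2-SVP in the gas phase. Seen from the level of the geometries, at B3LYP-D3(BJ)/def2-SVP in the gas phase, enthalpy in place of electronic energy moves the barrier, counted from the separated molecules, by 0.6 kcal/mol: the two values count as about the same. Free energy enters with a 35.1 kcal/mol barrier above the separated molecules, in free energy (harmonic, 1 atm) at ωB97M-V/def2-TZVP//B3LYP-D3(BJ)/def2-SVP in the gas phase. Seen from the level of the geometries again, at B3LYP-D3(BJ)/def2-SVP in the gas phase, free energy (harmonic, 1 atm) in place of electronic energy raises the barrier, counted from the separated molecules, by 14.4 kcal/mol. With the low modes treated separately, the step has a 36.2 kcal/mol barrier above the separated molecules, in free energy (low modes after Grimme, 1 atm) at ωB97M-V/def2-TZVP//B3LYP-D3(BJ)/def2-SVP in the gas phase. The matching shift is plain: at B3LYP-D3(BJ)/def2-SVP in the gas phase, free energy (low modes after Grimme, 1 atm) in place of electronic energy raises the barrier, counted from the separated molecules, by 15.5 kcal/mol.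

The standard state of a free energy names the reference concentration of each species, for a dissolved species a fixed molarity and for a gas a fixed pressure. On the molar reference the harmonic treatment yields a 33.2 kcal/mol barrier above the separated molecules, in free energy (harmonic, 1 M) at ωB97M-V/def2-TZVP//B3LYP-D3(BJ)/def2-SVP in the gas phase. Its shift reads as follows in a sentence of its own: at B3LYP-D3(BJ)/def2-SVP in the gas phase, free energy (harmonic, 1 M) in place of electronic energy raises the barrier, counted from the separated molecules, by 12.5 kcal/mol. The low-mode treatment on that reference yields a 34.3 kcal/mol barrier above the separated molecules, in free energy (low modes after Grimme, 1 M) at ωB97M-V/def2-TZVP//B3LYP-D3(BJ)/def2-SVP in the gas phase, and at B3LYP-D3(BJ)/def2-SVP in the gas phase, free energy (low modes after Grimme, 1 M) in place of electronic energy raises the barrier, counted from the separated molecules, by 13.6 kcal/mol.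

Back to electronic energy, with the structures held fixed while functional and basis set are exchanged. Level after level on the same structures (the saddle point and the minima on both sides, from B3LYP-D3(BJ)/def2-SVP), the barrier in electronic energy above the separated molecules in the gas phase reads 8.6 kcal/mol at B3LYP-D3(BJ)/def2-SVP, 8.4 kcal/mol at B3LYP-D3(BJ)/6-31G(d), 13.2 kcal/mol at M06-2X/6-31G(d), 16.7 kcal/mol at PBE0-D3(BJ)/def2-TZVP and 20.7 kcal/mol at ωB97M-V/def2-TZVP. Each exchange can also be read against the level that produced the geometries. Staying with the same functional, from B3LYP-D3(BJ)/def2-SVP to B3LYP-D3(BJ)/6-31G(d)//B3LYP-D3(BJ)/def2-SVP the barrier, counted from the separated molecules, moves by 0.2 kcal/mol: the two values count as about the same; both barriers are in electronic energy in the gas phase. In the second exchange, from B3LYP-D3(BJ)/def2-SVP to M06-2X/6-31G(d)//B3LYP-D3(BJ)/def2-SVP the barrier, counted from the separated molecules, rises by 4.6 kcal/mol; both barriers are in electronic energy in the gas phase. In the third, from B3LYP-D3(BJ)/def2-SVP to PBE0-D3(BJ)/def2-TZVP//B3LYP-D3(BJ)/def2-SVP the barrier, counted from the separated molecules, rises by 8.1 kcal/mol; both barriers are in electronic energy in the gas phase.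

Where does the step lead? The path has a reaction energy that comes to -55.0 kcal/mol between the minima at the two ends of the path, in electronic energy at B3LYP-D3(BJ)/def2-SVP in the gas phase. It also has a reaction energy that comes to -48.5 kcal/mol between the minima at the two ends of the path, in electronic energy at ωB97M-V/def2-TZVP//B3LYP-D3(BJ)/def2-SVP in the gas phase.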